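The structures of `FC(F)(F)[C:5](=[O:4])[C@:9]1([O-:3])CC[CH2:2]1>>FC(F)(F)[C@@:5]1([O-:4])[C:9](=[O:3])CC[CH2:2]1` put the alkoxide oxygen O3 on C9, and C9 also bears the ring methylene C2. Next to C9 stands the carbonyl carbon C5, with its oxygen O4 and the trifluoromethyl group. The reactant holds a four-membered ring, the product a five-membered ring. As drawn, the negative charge stands on O3 in the reactant and on O4 in the product. C2-C5 forms and C9-C2 breaks in the same step; O3-C9 rises to a double bond and C5-O4 drops to a single bond. The step drawn here, read from left to right, is an alpha-ketol rearrangement of an alkoxide, a carbon group passing from the carbinol carbon to the carbonyl carbon.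

How high is the barrier of this step? Does its number move when the kind of energy changes, and does it move when the starting point of the count changes? Throughout, energies are given in electronic energy at ωB97M-V/def2-TZVP//B3LYP-D3(BJ)/ma-def2-SVP (with p functions on hydrogen) in a conductor-like polarizable continuum model of water and a barrier is counted from the reactant at its lowest located minimum, unless something else is named; the geometries were optimised in that medium too. The calculation finds a 9.1 kcal/mol barrier in electronic energy above the reactant at its lowest located minimum at ωB97M-V/def2-TZVP//B3LYP-D3(BJ)/ma-def2-SVP (with p functions on hydrogen) in a conductor-like polarizable continuum model of water.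

Zero-point energy is the first term to enter, and with it the step has an 8.1 kcal/mol barrier in electronic energy with zero-point energy above the reactant at its lowest located minimum at ωB97M-V/def2-TZVP//B3LYP-D3(BJ)/ma-def2-SVP (with p functions on hydrogen) in a conductor-like polarizable continuum model of water. The enthalpy of activation is the difference in enthalpy between the transition state and the reactant. For this step the calculation arrives at a 7.9 kcal/mol barrier in enthalpy above the reactant at its lowest located minimum at ωB97M-V/def2-TZVP//B3LYP-D3(BJ)/ma-def2-SVP (with p functions on hydrogen) in a conductor-like polarizable continuum model of water. Seen as a shift, the barrier, counted from the reactant at its lowest located minimum, falls by 1.2 kcal/mol when enthalpy takes the place of electronic energy at B3LYP-D3(BJ)/ma-def2-SVP (with p functions on hydrogen) in a conductor-like polarizable continuum model of water.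

Free energy comes next, first in its harmonic form, where the step has an 8.6 kcal/mol barrier in free energy (harmonic, 1 atm) above the reactant at its lowest located minimum at ωB97M-V/def2-TZVP//B3LYP-D3(BJ)/ma-def2-SVP (with p functions on hydrogen) in a conductor-like polarizable continuum model of water. The treatment of the low modes then brings an 8.4 kcal/mol barrier in free energy (low modes after Grimme, 1 atm) above the reactant at its lowest located minimum at ωB97M-V/def2-TZVP//B3LYP-D3(BJ)/ma-def2-SVP (with p functions on hydrogen) in a conductor-like polarizable continuum model of water. The standard state is the last term on this route, and the two treatments stand at an 8.6 kcal/mol barrier in free energy (harmonic, 1 M) above the reactant at its lowest located minimum at ωB97M-V/def2-TZVP//B3LYP-D3(BJ)/ma-def2-SVP (with p functions on hydrogen) in a conductor-like polarizable continuum model of water and an 8.4 kcal/mol barrier in free energy (low modes after Grimme, 1 M) above the reactant at its lowest located minimum at ωB97M-V/def2-TZVP//B3LYP-D3(BJ)/ma-def2-SVP (with p functions on hydrogen) in a conductor-like polarizable continuum model of water.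

From where is the barrier counted? The values so far share the zero that the convention names. The end of the path offers a starting point of its own, and from there the step has a 9.1 kcal/mol barrier in electronic energy above the minimum at the reactant end of the path at ωB97M-V/def2-TZVP//B3LYP-D3(BJ)/ma-def2-SVP (with p functions on hydrogen) in a conductor-like polarizable continuum model of water.

Where does the step lead? It ends at the ring ketone `O=C1CCC[C@@]1([O-])C(F)(F)F`. The step has a reaction energy of -30.6 kcal/mol in electronic energy between the minima at the two ends of the path at ωB97M-V/def2-TZVP//B3LYP-D3(BJ)/ma-def2-SVP (with p functions on hydrogen) in a conductor-like polarizable continuum model of water. The path shows a reaction energy of -30.7 kcal/mol in electronic energy between the minima at the two ends of the path at B3LYP-D3(BJ)/ma-def2-SVP (with p functions on hydrogen) in a conductor-like polarizable continuum model of water.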